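In `FC(F)(F)[C:9]([CH:3]=[CH2:4])=[CH2:2].CCC(=O)/[CH:8]=[CH:7]\C>>CCC(=O)[C@@H:8]1[CH2:4][CH:3]=[C:9](C(F)(F)F)[CH2:2][C@@H:7]1C`, a trifluoromethyl group sits on C9, whose neighbours in the chain are the methylene end C2 and C3, and C3 carries the methylene end C4. In the other molecule, a propanoyl group sits on C8 and a methyl group on C7, with C8 and C7 joined by a double bond. The product keeps each of these groups on the same atom.

Which bonds does the drawing change? C4-C8 forms and C2-C7 forms, and these two new bonds close a ring of six carbons. C4-C3, C9-C2 and C8-C7 each drop to a single bond, and C3-C9 rises to a double bond. As drawn, from left to right, this step is a Diels-Alder reaction.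

Where does the energy of this step come from? The saddle point and the minima on both sides were optimised at B3LYP-D3(BJ)/def2-SVP, in the gas phase, and each other level here is a single point on those structures. At the saddle point the reacting atoms form a ring of six atoms, in the endo form, and s-cis at the carbonyl group on C8. How high is the barrier at the level of the optimisation, and what do the two other levels give for it? What do all three give for the reaction energy? How large is each shift against the level of the optimisation?

Unless something else is named, barriers are counted from the separated molecules and given in electronic energy, in the gas phase, at B3LYP-D3(BJ)/def2-SVP. For the level of the optimisation, the calculation gives a barrier of 12.2 kcal/mol at B3LYP-D3(BJ)/def2-SVP in the gas phase, in electronic energy, above the separated molecules.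

The first single point yields a barrier of 13.3 kcal/mol at PBE0-D3(BJ)/def2-TZVP//B3LYP-D3(BJ)/def2-SVP in the gas phase, in electronic energy, above the separated molecules. The second single point yields a barrier of 18.6 kcal/mol at ωB97M-V/def2-TZVP//B3LYP-D3(BJ)/def2-SVP in the gas phase, in electronic energy, above the separated molecules.

What separates the two ends of the step, the open-chain partners and the ring? The level of the optimisation has a -47.4 kcal/mol reaction energy at B3LYP-D3(BJ)/def2-SVP in the gas phase, in electronic energy, between the separate, relaxed molecules of the two sides. The first single point has a -52.1 kcal/mol reaction energy at PBE0-D3(BJ)/def2-TZVP//B3LYP-D3(BJ)/def2-SVP in the gas phase, in electronic energy, between the separate, relaxed molecules of the two sides. The second single point has a -49.5 kcal/mol reaction energy at ωB97M-V/def2-TZVP//B3LYP-D3(BJ)/def2-SVP in the gas phase, in electronic energy, between the separate, relaxed molecules of the two sides.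

That leaves the question of the shifts in the barrier, taken in the same order of levels. For the first single point, set against B3LYP-D3(BJ)/def2-SVP, PBE0-D3(BJ)/def2-TZVP//B3LYP-D3(BJ)/def2-SVP raises the barrier, counted from the separated molecules, by 1.1 kcal/mol; both barriers are in electronic energy in the gas phase. For the second single point, set against B3LYP-D3(BJ)/def2-SVP, ωB97M-V/def2-TZVP//B3LYP-D3(BJ)/def2-SVP raises the barrier, counted from the separated molecules, by 6.4 kcal/mol; both barriers are in electronic energy in the gas phase.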